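`CO[C:2]1=[CH:5][CH2:6][S:3][CH:8]=[CH:4]1`

A methoxy group sits on C2, in the six-membered ring of `CO[C:2]1=[CH:5][CH2:6][S:3][CH:8]=[CH:4]1`, and C2 stands opposite the sulfur S3 in that ring. C2 is doubly bonded to C5 and singly bonded to C4. Next to C5 lies the saturated carbon C6, which is bonded to S3. On the other side of S3 stands C8, doubly bonded to C4.

The step as drawn is `CO[C:2]1=[CH:5][CH2:6][S:3][CH:8]=[CH:4]1>>CO/[C:2]([CH:5]=[CH2:6])=[CH:4]/[CH:8]=[S:3]`. As drawn, from left to right, this step is a six-electron ring opening of a 2H-thiopyran, in which the bond from sulfur to the saturated ring carbon breaks, to an open-chain thiocarbonyl compound with a cis middle double bond. In the drawing, S3-C6 breaks, S3-C8 rises to a double bond, C6-C5 rises to a double bond and C2-C4 rises to a double bond, while C5-C2 drops to a single bond and C4-C8 drops to a single bond.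

What should such a step cost, judged from the structures alone? The forecaster reasoned that a carbon-sulfur single bond is weak, so that the breaking itself should not be too costly. It reasoned that sulfur makes a poor double bond with carbon, which would leave the open compound considerably less stable than the closed ring. The forecaster concluded that the step should be clearly uphill and that the transition state should sit late. The forecaster reasoned that bond breaking and electron reorganisation would happen together through one cyclic transition state, so the path should run in a single stage with no intermediate. The forecaster judged that the cost of forming the thiocarbonyl end and the cost of the six-electron reorganisation would together fix the height of the barrier.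

The path can now be followed from the ring end. The level is B3LYP-D3(BJ)/def2-SVP in the gas phase, the energies are given in electronic energy and a barrier is counted from the minimum at the reactant end of the path, unless something else is named. Bond orders are Wiberg bond orders in the IAO basis. The bond to look at is S3-C6, and 28% of the way along the stretch of the path in which the bonds change, the electronic energy at B3LYP-D3(BJ)/def2-SVP in the gas phase lies 14.2 kcal/mol above the minimum at the reactant end of the path; S3-C6 measures 2.22 Å (bond order 0.75).

Where does the transition state lie? The transition state is reached at 69% of the stretch of the path in which the bonds change. The blind forecast that the transition state would be late holds: early or late is judged here by the bond order: the breaking bond has come 78% of its way at the transition state (early under 40%, late over 60%), which makes it late; the place on the way, in per cent of the stretch, is a second measure.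

How high is the climb to that transition state? The climb comes out as a 28.3 kcal/mol barrier above the minimum at the reactant end of the path, in electronic energy at ωB97M-V/def2-TZVP//B3LYP-D3(BJ)/def2-SVP in the gas phase, beside a 20.3 kcal/mol barrier above the minimum at the reactant end of the path, in electronic energy at B3LYP-D3(BJ)/def2-SVP in the gas phase. The blind forecast of 30.0 kcal/mol for the barrier in electronic energy above the minimum at the reactant end of the path at B3LYP-D3(BJ)/def2-SVP in the gas phase proved 9.7 kcal/mol too high.

Now the shape of the path. The blind forecast that the path would run in one stage holds: along the path the bonds change in one stage. For the breaking bond itself, S3-C6 reaches half of its change at 46% of the stretch of the path in which the bonds change.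

S3-C6 stays the bond to watch, and 98% of the way along the stretch of the path in which the bonds change, the electronic energy at B3LYP-D3(BJ)/def2-SVP in the gas phase lies 19.7 kcal/mol above the minimum at the reactant end of the path; S3-C6 measures 2.90 Å (bond order 0.13). The step as a whole carries a reaction energy of 19.1 kcal/mol between the minima at the two ends of the path, in electronic energy at B3LYP-D3(BJ)/def2-SVP in the gas phase.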